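Reactant as drawn: `CO/[CH:4]=[CH:8]/[CH:5]=[C:9](/F)[CH3:2]`. C4 carries the methoxy group through its oxygen, plus one hydrogen, and is double-bonded to C8. C9 carries fluorine and the methyl carbon C2, and H2 is one of the three hydrogens on C2. C8 and C5 each bear one hydrogen and sit between C4 and C9. So the carbon chain runs C2, C9, C5, C8, C4: five carbons, with the methoxy group on one end carbon and the fluorine on the carbon next to the other end.

Product as drawn: `CO[CH2:4]/[CH:8]=[CH:5]\[C:9](F)=[CH2:2]`. Comparing the two drawings, the former H2 now stands on C4, and the fluorine is still on C9. H2-C4 forms and H2-C2 breaks. C2-C9 rises to a double bond. C5-C8 rises to a double bond. C9-C5 drops to a single bond. C8-C4 drops to a single bond. The step drawn here, read from left to right, is a [1,5]-sigmatropic hydrogen shift.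

The saddle point and the minima on both sides were optimised at B3LYP-D3(BJ)/def2-SVP, and each other level in these notes is a single point on those geometries. Open questions: how high is the barrier for carrying H2 from C2 to C4 at each level? Where does the product stand against the reactant at each level? And how large is the shift from the geometry's own level to each of the others?

Convention for these notes: unless the sentence names something else, read every energy as electronic energy at B3LYP-D3(BJ)/def2-SVP in the gas phase and every barrier as measured from the reactant at its lowest located minimum.

Barriers, then, beginning with the level that supplied the geometries: the calculation arrives at a barrier of 42.2 kcal/mol in electronic energy above the reactant at its lowest located minimum at B3LYP-D3(BJ)/def2-SVP in the gas phase. The first single point yields a barrier of 45.8 kcal/mol in electronic energy above the reactant at its lowest located minimum at M06-2X/def2-TZVP//B3LYP-D3(BJ)/def2-SVP in the gas phase. The second one brings a barrier of 45.2 kcal/mol in electronic energy above the reactant at its lowest located minimum at ωB97M-V/def2-TZVP//B3LYP-D3(BJ)/def2-SVP in the gas phase. The third single point comes out with a barrier of 44.6 kcal/mol in electronic energy above the reactant at its lowest located minimum at ωB97X-D/6-311+G(d,p)//B3LYP-D3(BJ)/def2-SVP in the gas phase.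

Now the product end of the step, in the same sequence of levels. The geometry's own level has a reaction energy of 10.0 kcal/mol in electronic energy between the reactant and the product, each at its lowest located minimum at B3LYP-D3(BJ)/def2-SVP in the gas phase. The first single point stands at a reaction energy of 9.2 kcal/mol in electronic energy between the reactant and the product, each at its lowest located minimum at M06-2X/def2-TZVP//B3LYP-D3(BJ)/def2-SVP in the gas phase. Next on the page comes a reaction energy of 8.7 kcal/mol in electronic energy between the reactant and the product, each at its lowest located minimum at ωB97M-V/def2-TZVP//B3LYP-D3(BJ)/def2-SVP in the gas phase. The third single point closes this set with a reaction energy of 9.4 kcal/mol in electronic energy between the reactant and the product, each at its lowest located minimum at ωB97X-D/6-311+G(d,p)//B3LYP-D3(BJ)/def2-SVP in the gas phase.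

Last question: what is the shift in the barrier for each single point, counted against the geometry's own level? Same sequence again. For the first, going from B3LYP-D3(BJ)/def2-SVP to M06-2X/def2-TZVP//B3LYP-D3(BJ)/def2-SVP, in electronic energy in the gas phase, raises the barrier, counted from the reactant at its lowest located minimum, by 3.6 kcal/mol. For the second, going from B3LYP-D3(BJ)/def2-SVP to ωB97M-V/def2-TZVP//B3LYP-D3(BJ)/def2-SVP, in electronic energy in the gas phase, raises the barrier, counted from the reactant at its lowest located minimum, by 3.0 kcal/mol. And for the third, going from B3LYP-D3(BJ)/def2-SVP to ωB97X-D/6-311+G(d,p)//B3LYP-D3(BJ)/def2-SVP, in electronic energy in the gas phase, raises the barrier, counted from the reactant at its lowest located minimum, by 2.4 kcal/mol.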